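`[CH2:9]=[CH:3][CH:2]=[CH2:6].C1CC1[CH:7]=[O:1]>>C1CC1[C@@H:7]1[CH2:9][CH:3]=[CH:2][CH2:6][O:1]1`

`Cl/[CH:6]=[CH:2]/[CH:3]=[CH2:9].C1CC1[CH:7]=[O:1]>>Cl[C@H:6]1[CH:2]=[CH:3][CH2:9][C@@H:7](C2CC2)[O:1]1`

One class holds both reactions shown: taken from left to right as drawn, either one is a hetero-Diels-Alder reaction of a diene with a heterodienophile.

The hydrogen member and the chloro member have the same partner on the left-hand side, the aldehyde with a cyclopropyl group on C7, and in each it stands beside a four-carbon diene running C9, C3, C2, C6. On the right-hand side of each stands one molecule, a six-membered ring of O1, C7, C9, C3, C2 and C6. The right-hand side has two new single bonds that the left-hand side has not: C9-C7 forms and C6-O1 forms, and these close the ring. No bond is gone outright, but three double bonds are: C7-O1 drops to a single bond, and so do C9-C3 and C2-C6. C3-C2 rises to a double bond, the one double bond in the ring. The one group that is changed stands on C6: a hydrogen in the hydrogen member, a chlorine in the chloro member. C6 is itself an atom whose bonds change. On the left-hand side the group sits on the end carbon of the diene, at the C2-C6 double bond; on the right-hand side it sits on the ring carbon joined to O1 and C2.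

Two reaction energies within 1.0 kcal/mol of each other are too close to call; otherwise the more negative one is named as the lower; right-hand side less left-hand side, taken between the separate, relaxed molecules of the two sides: that is either member's reaction energy; the same structures, those optimised in the gas phase, are used in both media; only the medium changes; the reaction energies stay electronic and at B3LYP-D3(BJ)/def2-SVP.

The reaction energies in the gas phase are -22.6 kcal/mol (the hydrogen member) and -27.4 kcal/mol (the chloro member); the chloro member's reaction energy is the lower of the two, by 4.8 kcal/mol.

Taken in a conductor-like polarizable continuum model of acetonitrile, the reaction energy is -20.5 kcal/mol in the hydrogen member's case and -26.1 kcal/mol in the chloro member's, so that the chloro member lies 5.6 kcal/mol lower.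

The difference, the chloro member's reaction energy less the hydrogen member's, is itself a reaction energy: that of a formal exchange, the chloro member's reaction run forwards and the hydrogen member's run backwards.

The hydrogen member's reaction energy shifts by +2.1 kcal/mol between the gas phase and the conductor-like model of acetonitrile; the chloro member's shifts by +1.3 kcal/mol: the difference goes from -4.8 kcal/mol to -5.6 kcal/mol, a change of 0.8 kcal/mol.

The count for this class covers 479 pairs built from 470 reactions: a reaction energy shifts by 2.1 kcal/mol in the median, a difference by 0.6 kcal/mol (sizes only); eight in ten differences change by 1.3 kcal/mol at most; a lower member can be named in the gas phase in 337 pairs: in the conductor-like model of acetonitrile the same member is lower in 318, the other in 1, and the call is too close in 18; this pair is part of that count.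

Looking ahead to the next pair of this class, the difference in the gas phase is kept as the estimate in the conductor-like model of acetonitrile, with 1.3 kcal/mol either way covering eight cases out of ten; of the 337 ranked pairs the ranking survives in 318; single reaction energies are shifted at least twice as much, 2.1 kcal/mol against 0.6 kcal/mol in the median; the 1.3 kcal/mol reflects how the differences scatter, not how accurate the continuum model is.

The rule, applied to this pair, misses by 0.8 kcal/mol, within the 1.3 kcal/mol allowed; the ranking is the same both times: the chloro member lies lower in the gas phase and in the conductor-like model of acetonitrile.

How often such an estimate holds was counted on some computed cases of the class; for further cases it may hold less often.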